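On seeing `C[NH:4][NH:7][CH2:6][CH:8]=O`, the forecaster pictured a four-centre fragmentation in which the formyl group would move from C6 to N4. The drawn structures give the frame for that thought. In the reactant N4 bears a methyl group and is bonded to N7, N7 is bonded to the methylene carbon C6, and C6 is bonded to the formyl carbon C8. On the product side stand `[NH:7]=[CH2:6]` and `C[NH:4][CH:8]=O`. Between these pictures N4-C8 forms, C6-C8 breaks, N7-N4 breaks, and C6-N7 rises to a double bond. The four reacting atoms form a ring of four at the saddle point.

The forecaster reasoned that the lone pair on N4 would attack the carbonyl carbon much as an amine adds to an aldehyde. It thought this attack should be the cheapest motion of the four, and it expected the new bond to be somewhat advanced at the saddle point. The nitrogen-nitrogen bond was thought to be weak from the beginning, but the forecaster expected it to be only moderately stretched at the saddle point. On the barrier the forecaster argued that a four-membered ring with two sigma bonds breaking at once should offer poor orbital overlap. It expected the lone pairs on the two nitrogen atoms to help, so that the cost would stay below that of an all-carbon analogue. The forecaster guessed a transition state of central character.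

The geometry comes first. The calculation gives the saddle point lengths of 1.57 Å for N4-C8 and 1.82 Å for C6-C8 and 1.94 Å for N7-N4 at the transition state. For what these distances mean electronically a convention is needed: bond orders are Wiberg bond orders in the IAO basis and charges are IAO charges, at B3LYP-D3(BJ)/def2-SVP on the data set's geometries. The calculation then gives N4-C8 with a bond order of 0.81 at the transition state, C6-C8 with a bond order of 0.57 and N7-N4 with a bond order of 0.50. The fourth bond of the ring appears as C6-N7 with a bond order of 1.28. On the two breaking bonds: the bond order of C6-C8 at the transition state, 0.57, is larger than that of N7-N4, 0.50. As shares of the whole change, N4-C8 has made 65% of its change in bond order at the transition state, and C6-C8 has made 41% of its change in bond order. For the nitrogen-nitrogen bond, N7-N4 has made 51% of its change in bond order. On the bonds at the formyl carbon: N4-C8 is further along than C6-C8 at the transition state. The overall measure is that on average the three forming and breaking bonds stand at 52% of their change in bond order at the transition state, and the calculation gives a synchronicity of 0.88 at the transition state.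

The question of height remains, and it needs a convention too: what follows is electronic energy at B3LYP-D3/TZVP in the gas phase wherever nothing else is named, with each barrier counted from the reactant as the data set optimised it on its own. The RGD1 data set gives the energies, at B3LYP-D3/TZVP; ours, on the set's geometries, are the bond orders and charges, at B3LYP-D3(BJ)/def2-SVP; the set assigned the saddle point to this reaction with a trained classifier, and it reports no path followed from it at a DFT level. The calculation gives a barrier of 55.0 kcal/mol in electronic energy at B3LYP-D3/TZVP in the gas phase (above the reactant as the data set optimised it on its own). For the balance of the two sides it gives a reaction energy of -19.4 kcal/mol in electronic energy at B3LYP-D3/TZVP in the gas phase (between the molecules of the two sides, each as the data set optimised it on its own). The back reaction, from the imine and the amide, faces a reverse barrier in electronic energy at B3LYP-D3/TZVP in the gas phase (above the separate products, each as the data set optimised it on its own) that comes to 74.4 kcal/mol.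

The verdicts can now be set down item by item. On the character of the saddle point: the blind forecast that the transition state would be central holds: the transition state is central. On the forming bond: the blind forecast of 1.85 Å for N4-C8 at the transition state came out 0.28 Å too long. On the nitrogen-nitrogen bond: the forecast of 1.80 Å for N7-N4 came out 0.14 Å too short, which counts as a hit. On the height: the blind forecast of 38.0 kcal/mol for the barrier in electronic energy at B3LYP-D3/TZVP in the gas phase (above the reactant as the data set optimised it on its own) came out 17.0 kcal/mol too low.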